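`Br[c:6]1[cH:7][cH:9]o[cH:8]1.O=C[CH:5]=[CH2:3]>>O=C[C@H:5]1[C@@H:8]2O[C@@H:9]([CH:7]=[C:6]2Br)[CH2:3]1`

`Br[c:6]1[cH:7][cH:9]o[cH:8]1.COC(=O)[CH:5]=[CH2:3]>>COC(=O)[C@H:5]1[C@@H:8]2O[C@@H:9]([CH:7]=[C:6]2Br)[CH2:3]1`

Taken from left to right as drawn, the one reaction is a Diels-Alder reaction and so is the other.

Both the formyl member and the methoxycarbonyl member have the same bromofuran on the left-hand side, `Br[c:6]1[cH:7][cH:9]o[cH:8]1`: a ring of five atoms in which oxygen links C8 and C9 and bromine sits on C6. Beside it stands an alkene with a methylene end at C3 and the varied group on C5, `O=C[CH:5]=[CH2:3]` in the formyl member and `COC(=O)[CH:5]=[CH2:3]` in the methoxycarbonyl member. The right-hand side is one bicyclic molecule in each case, `O=C[C@H:5]1[C@@H:8]2O[C@@H:9]([CH:7]=[C:6]2Br)[CH2:3]1` for the formyl member and `COC(=O)[C@H:5]1[C@@H:8]2O[C@@H:9]([CH:7]=[C:6]2Br)[CH2:3]1` for the methoxycarbonyl member. Its ring of six carbon atoms runs through C8, C5, C3, C9, C7 and C6, and the oxygen bridges C8 and C9. Two new bonds appear on that side in both members: C9-C3 forms and C8-C5 forms. C9-C7 drops to a single bond, C6-C8 drops to a single bond and C3-C5 drops to a single bond, while C7-C6 rises to a double bond. The one group changed from member to member is the group on C5, formyl or methoxycarbonyl. On both sides it is bonded directly to C5, an atom whose bonds change: C5 belongs to the double bond C3-C5 on the left and holds the new bond C8-C5 on the right.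

One definition serves both members: right-hand side less left-hand side, taken between the separate, relaxed molecules of the two sides; lower means further towards the negative; at 1.0 kcal/mol or less apart, two reaction energies are too close to call; structures are not part of the comparison: reactants and products are those optimised at B3LYP-D3(BJ)/def2-SVP for both levels; the four reaction energies are electronic energies, computed for the gas phase.

The reaction energies at M06-2X/def2-TZVP are -11.6 kcal/mol (the formyl member) and -14.3 kcal/mol (the methoxycarbonyl member): the methoxycarbonyl member is lower in reaction energy by 2.7 kcal/mol.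

The formyl member's reaction energy at ωB97M-V/def2-TZVP amounts to -14.6 kcal/mol, the methoxycarbonyl member's to -17.5 kcal/mol; the difference comes to 2.9 kcal/mol, and the lower value belongs to the methoxycarbonyl member.

On paper, the methoxycarbonyl member's reaction forwards and the formyl member's backwards add up to an exchange, whose energy is the methoxycarbonyl member's reaction energy less the formyl member's.

As the level changes, the formyl member's reaction energy shifts by -3.0 kcal/mol, the methoxycarbonyl member's by -3.2 kcal/mol; that takes the difference from -2.7 kcal/mol to -2.9 kcal/mol: a change of 0.2 kcal/mol.

For 3,579 pairs from 3,823 reactions of the class, this change of level shifts a reaction energy by 2.6 kcal/mol and the difference within a pair by 0.2 kcal/mol, median sizes; in eight pairs out of ten the difference changes by at most 0.4 kcal/mol; a lower member is named at M06-2X/def2-TZVP in 2,149 pairs; at ωB97M-V/def2-TZVP that member stays lower in 2,058, gives way in none, and the call is too close in 91; that count includes this pair.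

On a further pair from this class, take the difference as it stands at M06-2X/def2-TZVP and use that value at ωB97M-V/def2-TZVP: eight pairs out of ten stay within 0.4 kcal/mol; in 2,058 of the 2,149 ranked pairs the lower member stays the same; single reaction energies are shifted at least twice as much, 2.6 kcal/mol against 0.2 kcal/mol in the median; the 0.4 kcal/mol reflects how the differences scatter, not how accurate either level is.

This pair's own difference changes by 0.2 kcal/mol between the two settings, within the rule's 0.4 kcal/mol; and the methoxycarbonyl member keeps the lower reaction energy from M06-2X/def2-TZVP to ωB97M-V/def2-TZVP.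

How often such an estimate holds was counted on some computed cases of the class; for further cases it may hold less often.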